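Which bonds have to be made and which broken, and between which labelled atoms, in `CCC[C:8]1=[C:3](C(C)(C)C)[O:1][C:7](=[O:2])[C:10]1=[O:6]>>CCC[C:8]([C:3](C(C)(C)C)=[O:1])=[C:10]=[O:6].[C-:7]#[O+:2]`?

As drawn, from left to right, this step is a loss of carbon monoxide from a furan-2,3-dione to an alpha-oxoketene.

What is the reactant? It is a single five-membered ring of four carbons and one oxygen. Around the ring the atoms run C8, C3, O1, C7, C10, and C10 is bonded back to C8. It carries no formal charge.

What does each ring atom bear? C8 carries a propyl group and is double-bonded to C3. C3 carries a tert-butyl group and is singly bonded to the ring oxygen O1. C7 stands between O1 and C10 and bears O2 by a double bond outside the ring. C10, its neighbour, bears O6 in the same way. None of the five ring atoms bears a hydrogen.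

Which bonds break? Two do, O1-C7 and C7-C10. Both are bonds of C7, the one carbon that has to be cut out of the ring. No bond forms between atoms that are unbonded in the reactant: every other change is a change of order between atoms already joined.

What becomes of C7? It stands apart with O2 as carbon monoxide, and C7-O2 rises to a triple bond. This small molecule is drawn with a formal negative charge on C7 and a formal positive charge on O2.

What is new in the larger product? The ring is open. O1-C3 rises to a double bond, and C3 is a ketone carbon bearing the tert-butyl group. C8-C3 drops to a single bond. C10-C8 rises to a double bond, and C10, drawn with its double bond to O6 on both sides of the arrow, now has two double bonds: this is the ketene unit, and C8 bears the propyl group and the ketone carbon C3.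

Both barriers count from the reactant at its lowest located minimum, at B3LYP-D3(BJ)/def2-SVP, with geometries and harmonic frequencies of that level, as an ideal gas at 298.15 K and 1 atm; in this class one molecule passes through the saddle point. From electronic to Gibbs free energy a barrier adds three changes: zero-point energy, thermal enthalpy, and entropy times minus the temperature. 35.5 kcal/mol in electronic energy, 31.3 kcal/mol in free energy: a correction of -4.2 kcal/mol. One molecule keeps its translation and nearly all its rotation: the entropy term alone comes to -2.0 kcal/mol. Four in five of 313 counted reactions of the class show a correction from -4.5 kcal/mol to -3.2 kcal/mol, median -4.0 kcal/mol; here it lies inside that range. What to try on a further reaction of the class: take off 4.0 kcal/mol, allow a margin of 0.8 kcal/mol; at least four cases in five stayed inside that. 35.5 kcal/mol less 4.0 kcal/mol leaves 31.5 kcal/mol; computed: 31.3 kcal/mol; the gap, 0.2 kcal/mol, lies inside the margin.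

How often such an estimate holds was counted on some computed cases of the class; for further cases it may hold less often.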